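Let us start with what stands on the board. The diene `[CH2:4]=[CH:2][CH:1]=[CH2:9]` carries only hydrogens on its four carbons, with methylene ends at C4 and C9. The aldehyde `CC(C)[CH:7]=[O:6]` has an isopropyl group on the carbonyl carbon C7, next to O6. Two bonds form, C4-C7 and C9-O6. C2-C1 rises to a double bond, while C4-C2, C1-C9 and C7-O6 drop to single bonds. The ring of the product `CC(C)[C@H:7]1[CH2:4][CH:2]=[CH:1][CH2:9][O:6]1` has six members, and the isopropyl group stays on C7, beside the ring oxygen.

How high is the climb, judged from the drawing alone? The forecaster reasoned that the isopropyl group hampers the approach to the carbonyl carbon and makes it a somewhat weaker electrophile, which should raise the barrier. It reasoned that the diene must turn from its transoid to its cisoid form, and that this cost would count in a barrier taken from separated molecules. Dispersion between the isopropyl group and the diene was expected to trim the barrier a little. For the reaction energy, the forecaster argued that a strong carbonyl pi bond is given up, so that the energy released should be smaller than in the all-carbon case.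

Now we need a convention: unless something else is named, an energy here is an electronic energy at ωB97M-V/def2-TZVP on geometries from B3LYP-D3(BJ)/def2-SVP in the gas phase, and a barrier is counted from the separated molecules. For the exo saddle point, a ring of six reacting atoms, the calculation gives a 27.9 kcal/mol barrier in electronic energy above the separated molecules at ωB97M-V/def2-TZVP//B3LYP-D3(BJ)/def2-SVP in the gas phase. On the climb, the blind forecast of 26.0 kcal/mol for the barrier in electronic energy above the separated molecules at ωB97M-V/def2-TZVP//B3LYP-D3(BJ)/def2-SVP in the gas phase came out 1.9 kcal/mol too low, which counts as a hit. Across the whole step we find a -26.7 kcal/mol reaction energy in electronic energy between the separate, relaxed molecules of the two sides at ωB97M-V/def2-TZVP//B3LYP-D3(BJ)/def2-SVP in the gas phase. The blind forecast of -25.0 kcal/mol for the reaction energy in electronic energy between the separate, relaxed molecules of the two sides at ωB97M-V/def2-TZVP//B3LYP-D3(BJ)/def2-SVP in the gas phase came out 1.7 kcal/mol too high, which counts as a hit.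

That is one barrier among several for the same saddle point. Zero-point energy is the vibrational energy that a molecule keeps even in its lowest state. With it included we write a 30.3 kcal/mol barrier in electronic energy with zero-point energy above the separated molecules at ωB97M-V/def2-TZVP//B3LYP-D3(BJ)/def2-SVP in the gas phase. The next kind on the board is a 29.1 kcal/mol barrier in enthalpy above the separated molecules at ωB97M-V/def2-TZVP//B3LYP-D3(BJ)/def2-SVP in the gas phase. Then comes a 43.1 kcal/mol barrier in free energy (harmonic, 1 atm) above the separated molecules at ωB97M-V/def2-TZVP//B3LYP-D3(BJ)/def2-SVP in the gas phase. Treating the low modes differently leaves us with a 43.5 kcal/mol barrier in free energy (low modes after Grimme, 1 atm) above the separated molecules at ωB97M-V/def2-TZVP//B3LYP-D3(BJ)/def2-SVP in the gas phase. Changing the standard state, we note a 41.2 kcal/mol barrier in free energy (harmonic, 1 M) above the separated molecules at ωB97M-V/def2-TZVP//B3LYP-D3(BJ)/def2-SVP in the gas phase.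

From where do we count? The two partners can form a complex, and that zero yields a 28.9 kcal/mol barrier in electronic energy above the complex of the two partners at ωB97M-V/def2-TZVP//B3LYP-D3(BJ)/def2-SVP in the gas phase.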